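How close can a forecast made from the drawing alone come to the barrier and the transition state of this step?

Let us take that in order. The forecaster could see the structures, the bonds that change, the level of theory, the medium and the boat shape of the path in question, and it could see no number from the calculation. It saw the reaction as drawn, `FC(F)(F)c1ccc([C@@H:1]([CH2:9][CH:2]=[CH2:5])[CH:3]=[CH2:8])cc1>>FC(F)(F)c1ccc(/[CH:1]=[CH:3]/[CH2:8][CH2:5][CH:2]=[CH2:9])cc1`.

As drawn, from left to right, this step is a Cope rearrangement.

Now read the drawing atom by atom. C1 carries the aryl ring, which bears the trifluoromethyl group, and C1 is also joined to C3 and C9. C3 is double-bonded to C8. C9 is joined to C2, and C2 is double-bonded to C5. C9-C1 breaks and C5-C8 forms. C2-C9 and C1-C3 each rise to a double bond, while C5-C2 and C3-C8 each drop to a single bond. The atoms C1, C3, C8, C5, C2 and C9 make up the ring of six at the transition state, and they lie roughly as in the boat form of cyclohexane, not as in its chair form.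

From there the forecaster had to reason its way to a barrier. The forecaster reasoned that a boat should cost more than a chair because the two allyl halves would lie eclipsed over one another. It reasoned that the aryl group should delocalise the radical character developing at C1, and that this should lower the cost relative to an unsubstituted diene. It judged that the trifluoromethyl group should slightly reduce this help. The forecaster concluded that the barrier should sit below that of a bare boat and clearly above that of a chair.

The geometry came next. The forecaster pictured both distances between the two halves as long, with C9-C1 stretched further than C5-C8. It reasoned that the aryl group would stabilise C1 as that carbon separates. The forecaster expected bond breaking and bond forming to be about equally advanced, and it expected the product to lie downhill. The transition state should then sit midway along the path, neither reactant-like nor product-like.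

Now let us turn to the calculation, and begin with the ground rules for its energies. Unless something else is named, barriers are counted from the reactant at its lowest located minimum and given in electronic energy, in the gas phase, at ωB97M-V/def2-TZVP//B3LYP-D3(BJ)/def2-SVP.

Take the two ends of the step to begin with: the calculation gives a reaction energy that comes to -3.5 kcal/mol between the reactant and the product, each at its lowest located minimum, in electronic energy at ωB97M-V/def2-TZVP//B3LYP-D3(BJ)/def2-SVP in the gas phase. Between those ends, the molecule has to clear a barrier of 43.8 kcal/mol above the reactant at its lowest located minimum, in electronic energy at ωB97M-V/def2-TZVP//B3LYP-D3(BJ)/def2-SVP in the gas phase. The blind forecast of 37.0 kcal/mol for the barrier in electronic energy above the reactant at its lowest located minimum at ωB97M-V/def2-TZVP//B3LYP-D3(BJ)/def2-SVP in the gas phase came out 6.8 kcal/mol too low.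

Next comes the geometry, one bond at a time. The path finishes with C5-C8 measuring 1.55 Å at the product end of the path, and the saddle point has C5-C8 measuring 2.35 Å at the transition state. The forecast of 2.15 Å for C5-C8 came out 0.20 Å too short.

The bond that breaks starts from C9-C1 measuring 1.56 Å at the reactant end of the path and reaches C9-C1 measuring 2.29 Å at the transition state. The forecast of 2.25 Å for C9-C1 came out 0.04 Å too short, which counts as a hit. The guess that C9-C1 would be stretched further than C5-C8 does not hold, though: C5-C8 is slightly the longer at the transition state.

That leaves the look of the transition state, and for this we need a measure of bonding as well as distance. By bond order is meant the Wiberg bond order in the IAO basis, by charge the IAO charge, at B3LYP-D3(BJ)/def2-SVP. The optimised structure has a C5-C8 bond order of 0.32 at the transition state and a C9-C1 bond order of 0.35. Further round the ring stand a C2-C9 bond order of 1.47 and a C1-C3 bond order of 1.39, and beside them a C5-C2 bond order of 1.51 and a C3-C8 bond order of 1.55.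

The path has a single stage. Its saddle point has a single imaginary frequency of 426i cm-1. Within that mode, C5-C8 makes up 53% of the stretching of the two forming and breaking bonds in the imaginary mode, and C9-C1 makes up 47% of the stretching of the two forming and breaking bonds in the imaginary mode.

Progress along the path can be read from the same bonds: C5-C8 has covered 32% of the way to its product bond order at the transition state, and C9-C1 has covered 63% of the way to its product bond order. By this measure bond breaking runs ahead of bond forming, against the forecaster's guess that they would be about equally advanced. The two forming and breaking bonds have made 48% of their change in bond order on average. The blind forecast that the transition state would be central holds: the transition state is central.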